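How high is the barrier in this step? I turn to the drawing. `CC(=O)CCCC(C)(C)[C:3](CCC(C)=O)=[O:1].[IrH+:5]<-1<-2<-3<-4<-5(<-[c]6([c]4(C)[c-]1(C)[c]3(C)[c]62C)C)[N:2](CC[NH2:6]5)S(=O)(=O)C>>CC(=O)CCCC(C)(C)[C@@H:3](CCC(C)=O)[OH:1].[Ir+:5]<-1<-2<-3<-45(<-[c-]6([c]1(C)[c]2([c]3([c]46C)C)C)C)[NH:6]CC[N:2]5S(C)(=O)=O`

What happens here is the reduction of a carbonyl group by an iridium hydride and the amine bound beside it. I read the substrate first. C3 is a carbonyl carbon bonded to O1. One neighbour of C3 is a quaternary carbon with two methyl groups, and the other starts a chain of methylene groups ending in a methyl ketone. Beyond the quaternary carbon a second such chain runs to another methyl ketone. The end drawing holds a secondary alcohol at C3, and both outer ketones stay as they are. The origin of the coordinates and energies is a neural network potential, OrbMol v2. Now the metal side. Arrows in the drawing mark atoms through which ligands lend electrons to the metal, and neighbouring carbons with arrows are held side-on as one unit. At the start Ir5 carries pentamethylcyclopentadienyl and a mesylated ethylenediamine. The ring has five members, each carbon with a methyl group, and the mesyl group sits on N2. Ir5 carries H5, and N6 carries H6. The charges drawn on the metal and on its ring cancel, and the complex is neutral. The two drawn molecules form one complex at the start and at the end. As the drawing has it, C3-H5 and O1-H6 form while Ir5-H5 and N6-H6 break.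

The forecaster saw the structures, the type of step, the method and a remark on the start, and no number. The forecaster took the metal for a saturated, electron-rich centre, with the methylated ring making H5 hydridic and the mesyl group on N2 making the proton on N6 more acidic. It pictured a start in which O1 accepted from H6 while C3 lay near H5, and then a concerted but asynchronous transfer with the hydride well ahead. It judged the ketone a poor acceptor, as the quaternary carbon beside C3 crowded the approach of H5 and pressed against the ring, and it set the barrier above that of an unhindered ketone. On the energy of the step it weighed the new carbon-hydrogen and oxygen-hydrogen bonds against the loss of the hydride, which left an unsaturated amido complex that nitrogen donation and the sulfonamide arm only partly repaid. It added the strain of pyramidalising C3 and called the step mildly uphill. The forecaster reasoned that a slightly uphill, hindered step pointed to a moderately late saddle point.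

Now the calculation. OrbMol v2 was fitted to ωB97M-V/def2-TZVPD, and a small network taught at this level on similar steps corrected its electronic energies. Zero-point energy is left out of the electronic energies, while a hydrogen moves in this step. Barriers count from the starting minimum, in gas-phase electronic energy. The step passes through a saddle point 20.5 kcal/mol above the start. One conformer and arrangement of the partners was followed, and a lower one may exist. For the barrier the guess came to 14.0 kcal/mol, 6.5 kcal/mol too low. The end lies 2.4 kcal/mol above the start, which leaves 18.1 kcal/mol for the reverse step. On end minus start the forecaster said 4.0 kcal/mol, which is 1.6 kcal/mol too high.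

I turn to the geometry. At the transition state the hydride lies nearer to carbon than to the metal but still bridges both, and the proton is on the move. I follow the hydride first. Ir5-H5 is 1.60 Å at the outset and 1.93 Å at the top. The guess of 1.73 Å for Ir5-H5 at the saddle point was 0.20 Å too short. C3-H5 moves from 1.25 Å at the top to 1.10 Å at the finish. The forecast of 1.50 Å for C3-H5 at the saddle proved 0.25 Å too long. The angle Ir5-H5-C3 measures 149° at the top. The proton is next. At the outset N6-H6 is 1.02 Å, at the top 1.18 Å. No length is given for O1-H6 at the saddle, where the method is less certain. At the finish O1-H6 comes to 0.97 Å. I check the carbonyl. O1-C3 runs from 1.21 Å through 1.33 Å at the top to 1.42 Å. The nitrogens on the metal come last. Ir5-N6 passes from 2.17 Å through 2.11 Å at the top to 1.96 Å. Ir5-N2 stands at 2.10 Å at the top, against 2.09 Å at the outset and 2.04 Å at the finish.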